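`C1COC([C@H:3]([CH:5]=[CH2:7])[O:4][C:1]#[N:2])O1`

Six atoms make up the ring in which the bonds change at the saddle point, O4, C1, N2, C7, C5 and C3 in that order round the ring, and the reaction that carries them is `C1COC([C@H:3]([CH:5]=[CH2:7])[O:4][C:1]#[N:2])O1>>C1COC(/[CH:3]=[CH:5]\[CH2:7][N:2]=[C:1]=[O:4])O1`. The step drawn here, read from left to right, is a [3,3]-sigmatropic rearrangement of an allylic cyanate or thiocyanate to an isocyanate or isothiocyanate. Without labels, the starting material is `C=C[C@H](OC#N)C1OCCO1` and the product is `O=C=NC/C=C\C1OCCO1`.

Take the starting material to begin with. C3 is a stereocentre as drawn. Besides its one hydrogen it carries three groups: the cyanate oxygen O4, the vinyl group made of C5 and C7, and a dioxolane ring, joined through its acetal carbon, the one that stands between the two ring oxygens. The dioxolane has five ring atoms and is the only ring in the molecule. In the cyanate group, O4 is singly bonded to C1, and C1 is triply bonded to N2. C5 carries one hydrogen. C7 is the methylene end of the vinyl group, with two hydrogens on it and no other substituent.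

Now the product. N2 is bonded to C7, and N2, C1 and O4 make up an isocyanate group, with a double bond on each side of C1. C7 is still a methylene, now standing between N2 and C5. C3 and C5 are joined by a double bond drawn cis, with the dioxolane on C3 and the methylene C7 on C5 on the same side of it. C3 is no longer a stereocentre. It keeps its hydrogen and its dioxolane, and the dioxolane comes through the step unchanged.

Bond by bond, one bond forms and one breaks. The new bond N2-C7 forms, and O4-C3 breaks. C1-O4 rises to a double bond, and N2-C1 drops to a double bond from a triple one. C3-C5 rises to a double bond, and C5-C7 drops to a single bond. The oxygen end of the cyanate group comes away from C3, and the nitrogen end attaches at C7, at the other end of the three-carbon chain. The acetal carbon sits directly on C3, the carbon giving up its oxygen, while C7, the carbon taking on nitrogen, bears hydrogens alone besides C5.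

Energies are electronic, at B3LYP-D3(BJ)/def2-SVP in the gas phase, counted from the minimum at the reactant end of the path; how far a bond has come means the share made of its change in Wiberg bond order between the path's two ends. This step's barrier is 14.8 kcal/mol and its reaction energy -30.4 kcal/mol. The saddle point has N2-C7 at 2.40 Å (bond order 0.19) and O4-C3 at 2.04 Å (bond order 0.33). 40%: so far, on the mean, the two forming and breaking bonds have come at the saddle point; over 162 steps of the class, computed alike, the median is 38%, and the middle eight tenths run from 34% to 41%: this step lies at the upper edge of that span, within a point of its end. Of these steps the half with a reaction energy of -29.8 kcal/mol or under has its saddle points at a median of 36%, the other half at 40%: in this class the bonds have come less far at the saddle points of the more downhill steps; this step is of the more downhill half. Three classes computed alike, in the order of their median reaction energies, each with that median and with the median of how far the bonds have come at its saddle points: 410 steps of the kind a 1,3-dipolar cycloaddition of a nitrile sulfide to an alkene: -33.6 kcal/mol, 27%; this step's own class, 162 steps: -29.8 kcal/mol, 38%; 34 steps of the kind a [2+2] cycloreversion of a beta-lactam to an alkene and an isocyanate: +13.8 kcal/mol, 66%. Eight of ten or more of the steps of this step's class keep within 4 points of its median; allow for as much on a next step of the class; less far the more downhill that next step is. At the more reliable ωB97M-V/def2-TZVP the median reaction energy for the 1,3-dipolar cycloaddition of a nitrile sulfide to an alkene would be about -44 kcal/mol in place of -33.6 kcal/mol.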